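Start with what sits on the reacting atoms, because that is all a chemist has before any calculation. The reaction as drawn is `O=[C:8]=[CH2:5].CC([Si](C)(C)C)=[C:1]=[O:9]>>C/C([Si](C)(C)C)=[C:1]1\[CH2:5][C:8](=O)[O:9]1`. In the unsubstituted ketene, C5 is a bare methylene end with two hydrogens, and it is double-bonded to C8, which carries the ketene oxygen. In the other ketene, C1 is double-bonded to O9 on one side and, on the other side, to a carbon that bears a methyl group and a trimethylsilyl group. So the silicon is attached to the atom next to C1, and the reacting oxygen belongs to the silylated partner.

As drawn, from left to right, this step is a [2+2] cycloaddition of two ketenes to a 4-alkylidene beta-lactone (the diketene type).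

Now read the two sides against each other. Two bonds form. C5-C1 is a new bond. C8-O9 is a new bond as well. The drawn product has a four-membered ring. C5-C8 drops to a single bond, and C1-O9 drops to a single bond. Each ketene brings a carbon-carbon double bond and a carbon-oxygen double bond, and each spends only one of them: the unsubstituted ketene reacts across its carbon-carbon double bond, the silylated ketene across its carbon-oxygen double bond. The carbon with the methyl and silyl groups stays double-bonded to C1, now outside the ring.

That leaves some plain questions. How high is the climb? Where along the path does the transition state lie? And do C5-C1 and C8-O9 change together or one after the other?

Unless something else is named, an energy here is an electronic energy at B3LYP-D3(BJ)/def2-SVP in the gas phase, and a barrier is counted from the complex of the two partners. The bond orders are of Wiberg's kind, in the IAO basis.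

Take the stretch where the bonds change and watch the two gaps that have to close, C5 to C1 and C8 to O9. At 1% of the stretch of the path in which the bonds change the electronic energy at B3LYP-D3(BJ)/def2-SVP in the gas phase is 17.3 kcal/mol above the complex of the two partners, with C5-C1 at 2.40 Å (bond order 0.09), C8-O9 at 2.65 Å (0.02).

Now go to the top of the climb and read the same two gaps there. At 40% of that stretch the energy is 31.8 kcal/mol, with C5-C1 at 1.74 Å (bond order 0.62), C8-O9 at 2.33 Å (0.15). The transition state comes at 40% of the stretch of the path in which the bonds change. Judged by how far the bond changes have come, the transition state is early. The step carries a barrier of 31.8 kcal/mol in electronic energy above the complex of the two partners at B3LYP-D3(BJ)/def2-SVP in the gas phase. Beside it stands a barrier of 31.0 kcal/mol in electronic energy above the complex of the two partners at ωB97M-V/def2-TZVP//B3LYP-D3(BJ)/def2-SVP in the gas phase.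

Which of the two new bonds has come further at that top? At the transition state, C8-O9 is less advanced than C5-C1. Along the path C5-C1 changes before C8-O9. On the path itself, C5-C1 reaches half of its change at 34% of the stretch of the path in which the bonds change, and C8-O9 reaches half of its change at 67% of that stretch. Is there a stop on the way between those two marks? The path runs in one stage.

One more place is worth reading: the far side of the stretch, with the four ring atoms in view.

At 98% of the stretch of the path in which the bonds change the electronic energy at B3LYP-D3(BJ)/def2-SVP in the gas phase is 0.4 kcal/mol above the complex of the two partners, with C5-C1 at 1.51 Å (bond order 0.97), C8-O9 at 1.45 Å (0.91). At 98% of that stretch the path is not yet at its end: the energy there lies 17.1 kcal/mol above the minimum at the product end of the path. The step has a reaction energy of -16.7 kcal/mol in electronic energy between the minima at the two ends of the path at B3LYP-D3(BJ)/def2-SVP in the gas phase.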